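`F[C:6](=[CH2:4])[CH:8]=[O:2].C1C[CH:1]=[CH:5]1`

Two bonds have to be made here: C4-C5 forms and O2-C1 forms. Nothing is cut outright. The fluorinated enal `F[C:6](=[CH2:4])[CH:8]=[O:2]` offers the chain C4, C6, C8, O2, with the fluorine on C6, and cyclobutene `C1C[CH:1]=[CH:5]1` offers the double bond between C1 and C5. In the drawn structures C4-C6 drops to a single bond, C8-O2 drops to a single bond, C5-C1 drops to a single bond, and C6-C8 rises to a double bond. The product `FC1=CO[C@@H]2CC[C@@H]2C1` keeps the four-membered carbon ring and carries a new six-membered ring with one oxygen fused onto it.

At the saddle point the reacting atoms form a ring of six atoms, and the approach is exo. That saddle point and the minima on both sides were optimised at B3LYP-D3(BJ)/def2-SVP; the other levels are single points on those geometries.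

For somebody planning around this step, the practical questions are plain. How high is the barrier? How much does the answer depend on the level that is asked? A convention comes before any energy: barriers are counted from the separated molecules; unless something else is named they are given in electronic energy, in the gas phase, at B3LYP-D3(BJ)/def2-SVP.

The shifts come ahead of the barriers. In the calculation, in electronic energy in the gas phase, the change from B3LYP-D3(BJ)/def2-SVP to M06-2X/def2-TZVP//B3LYP-D3(BJ)/def2-SVP raises the barrier, counted from the separated molecules, by 6.5 kcal/mol. Next in the list, in electronic energy in the gas phase, the change from B3LYP-D3(BJ)/def2-SVP to PBE0-D3(BJ)/def2-TZVP//B3LYP-D3(BJ)/def2-SVP moves the barrier, counted from the separated molecules, by 0.8 kcal/mol, which counts as about the same. For the remaining level, in electronic energy in the gas phase, the change from B3LYP-D3(BJ)/def2-SVP to ωB97X-D/def2-TZVP//B3LYP-D3(BJ)/def2-SVP raises the barrier, counted from the separated molecules, by 7.4 kcal/mol.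

Now the barriers themselves, in the same order of levels. The starting value is a barrier in electronic energy above the separated molecules at B3LYP-D3(BJ)/def2-SVP in the gas phase that comes to 15.3 kcal/mol. The single point that comes next yields a barrier in electronic energy above the separated molecules at M06-2X/def2-TZVP//B3LYP-D3(BJ)/def2-SVP in the gas phase that comes to 21.9 kcal/mol. Then comes a barrier in electronic energy above the separated molecules at PBE0-D3(BJ)/def2-TZVP//B3LYP-D3(BJ)/def2-SVP in the gas phase that comes to 16.2 kcal/mol. The list of barriers closes with a barrier in electronic energy above the separated molecules at ωB97X-D/def2-TZVP//B3LYP-D3(BJ)/def2-SVP in the gas phase that comes to 22.8 kcal/mol.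

What does the step give back once both new bonds are in place? At the geometry's own level the computed value is a reaction energy in electronic energy between the separate, relaxed molecules of the two sides at B3LYP-D3(BJ)/def2-SVP in the gas phase that comes to -35.8 kcal/mol. The three single points follow in the order used above. One finds a reaction energy in electronic energy between the separate, relaxed molecules of the two sides at M06-2X/def2-TZVP//B3LYP-D3(BJ)/def2-SVP in the gas phase that comes to -36.2 kcal/mol. Beside it stands a reaction energy in electronic energy between the separate, relaxed molecules of the two sides at PBE0-D3(BJ)/def2-TZVP//B3LYP-D3(BJ)/def2-SVP in the gas phase that comes to -39.5 kcal/mol. The remaining entry is a reaction energy in electronic energy between the separate, relaxed molecules of the two sides at ωB97X-D/def2-TZVP//B3LYP-D3(BJ)/def2-SVP in the gas phase that comes to -34.9 kcal/mol.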